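What has to be known before any barrier here is trusted? Start with the drawn structures. In `C=[CH:9][NH2:4]`, C9 carries a methylene end, H9 and N4, and N4 carries H4. In `N/[CH:5]=[CH:6]\O`, C5 bears an amino group, C6 bears a hydroxyl group, and a double bond joins C5 and C6. The products `C=[C:9]=[NH:4]` and `N[CH2:5][CH2:6]O` show where the hydrogens go: H9 passes from C9 to C6, and H4 passes from N4 to C5. C9-H9 and N4-H4 break, C6-H9 and C5-H4 form, N4-C9 rises to a double bond, and C6-C5 drops to a single bond. At the saddle point the reacting atoms form a ring of six atoms: C9, H9, C6, C5, H4 and N4.

This saddle point and the minima on both sides were optimised at B3LYP-D3(BJ)/def2-SVP in the gas phase. How high is the barrier there? What do other levels give for the same structures? And how large is each difference?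

What follows is electronic energy at B3LYP-D3(BJ)/def2-SVP in the gas phase wherever nothing else is named, with each barrier counted from the separated molecules. The calculation puts this step at a barrier of 54.6 kcal/mol in electronic energy above the separated molecules at B3LYP-D3(BJ)/def2-SVP in the gas phase. Every other level here is a single point on those structures. What does the same basis set give once the dispersion term is taken away? That single point brings a barrier of 59.2 kcal/mol in electronic energy above the separated molecules at B3LYP/def2-SVP//B3LYP-D3(BJ)/def2-SVP in the gas phase. And a different functional on a different basis set? The answer is a barrier of 63.6 kcal/mol in electronic energy above the separated molecules at M06-2X/def2-TZVP//B3LYP-D3(BJ)/def2-SVP in the gas phase. A third functional on that same basis set brings a barrier of 63.7 kcal/mol in electronic energy above the separated molecules at ωB97M-V/def2-TZVP//B3LYP-D3(BJ)/def2-SVP in the gas phase.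

Now the two sides of the reaction. The geometry's own level has a 9.6 kcal/mol reaction energy in electronic energy between the separate, relaxed molecules of the two sides at B3LYP-D3(BJ)/def2-SVP in the gas phase. The single point with the dispersion term taken away has a 9.6 kcal/mol reaction energy in electronic energy between the separate, relaxed molecules of the two sides at B3LYP/def2-SVP//B3LYP-D3(BJ)/def2-SVP in the gas phase. The remaining two levels have a 7.4 kcal/mol reaction energy in electronic energy between the separate, relaxed molecules of the two sides at M06-2X/def2-TZVP//B3LYP-D3(BJ)/def2-SVP in the gas phase and a 7.6 kcal/mol reaction energy in electronic energy between the separate, relaxed molecules of the two sides at ωB97M-V/def2-TZVP//B3LYP-D3(BJ)/def2-SVP in the gas phase.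

How large is each difference in the barrier, then? The dispersion term comes first: at B3LYP-D3(BJ)/def2-SVP, in electronic energy, the D3(BJ) dispersion term lowers the barrier, counted from the separated molecules, by 4.6 kcal/mol. For the next level, going from B3LYP-D3(BJ)/def2-SVP to M06-2X/def2-TZVP//B3LYP-D3(BJ)/def2-SVP, in electronic energy in the gas phase, raises the barrier, counted from the separated molecules, by 9.0 kcal/mol. And for the remaining one, going from B3LYP-D3(BJ)/def2-SVP to ωB97M-V/def2-TZVP//B3LYP-D3(BJ)/def2-SVP, in electronic energy in the gas phase, raises the barrier, counted from the separated molecules, by 9.1 kcal/mol.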